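`COC(OC)[CH2:7][OH:3].C[C:6](C(F)(F)F)=[O:2]>>COC(OC)[CH:7]=[O:3].C[C@H:6](C(F)(F)F)[OH:2]`

`Fc1cc(F)cc([CH2:7][OH:3])c1.C[C:6](C(F)(F)F)=[O:2]>>Fc1cc(F)cc([CH:7]=[O:3])c1.C[C@@H:6](C(F)(F)F)[OH:2]`

Read from left to right, both reactions drawn here are of one class: each is an uncatalysed transfer of two hydrogens from an alcohol to a carbonyl group.

The reactants differ in one group, the one on C7: a dimethoxymethyl group in the dimethoxymethyl member, a 3,5-difluorophenyl group in the 3,5-difluorophenyl member. Note to self: this group sits directly on a reacting atom, with no spacer between it and C7. In the dimethoxymethyl member, C7 is bonded to a carbon that carries one hydrogen and two methoxy groups. In the 3,5-difluorophenyl member, C7 is bonded to a benzene ring with fluorine on both positions meta to that attachment. The reacting core is shared. Each alcohol is primary: C7 carries two hydrogens, one of them H7, and also O3, which carries H3. The partner in both reactions is the same ketone, with C6 double-bonded to O2 and bearing a methyl group and a trifluoromethyl group. Two bonds form and two break. H7 leaves C7 for C6, so H7-C7 breaks and H7-C6 forms. H3 leaves O3 for O2, so O3-H3 breaks and H3-O2 forms. C7-O3 rises to a double bond, and C6-O2 drops to a single bond. The products are an aldehyde, with C7 still carrying the varied group, and a secondary alcohol, with C6 bearing the former H7, O2, the methyl group and the trifluoromethyl group.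

The two barriers have the same kind of zero: the separated molecules; no lower barrier is named where the two lie within 1.0 kcal/mol; one set of geometries, from the gas phase, serves both media; the kind of energy and the level stay the same throughout: electronic energy, at B3LYP-D3(BJ)/def2-SVP.

In the gas phase, the dimethoxymethyl member has a barrier of 18.8 kcal/mol and the 3,5-difluorophenyl member one of 15.4 kcal/mol; the gap is 3.4 kcal/mol, and the lower barrier is the 3,5-difluorophenyl member's.

In a conductor-like polarizable continuum model of toluene the calculation gives 20.2 kcal/mol for the dimethoxymethyl member and 16.8 kcal/mol for the 3,5-difluorophenyl member: the 3,5-difluorophenyl member has the lower barrier, by 3.4 kcal/mol.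

With the change of medium the dimethoxymethyl member's barrier moves by +1.4 kcal/mol and the 3,5-difluorophenyl member's by +1.4 kcal/mol; the gap, the 3,5-difluorophenyl member's barrier less the dimethoxymethyl member's, stays at -3.4 kcal/mol: unchanged to the tenth.

For the 251 pairs counted in this class, which 227 reactions make up, the same change of medium moves a barrier by 1.4 kcal/mol in the median and a pair's gap by 0.2 kcal/mol, sizes without sign; eight of ten gaps move by 0.5 kcal/mol or less; of the 135 pairs whose gap is called in the gas phase, the order in the conductor-like model of toluene is the same in 120, the reverse in none and too close to call in 15; the count takes in this pair too.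

Where a further pair of the class comes in, carry the gap over from the gas phase to the conductor-like model of toluene unchanged and allow 0.5 kcal/mol, which covers eight cases of ten; a barrier by itself moves by 1.4 kcal/mol in the median, at least twice as far as a gap (0.2 kcal/mol); what is counted is what the change of medium does to a pair's gap, not the error of the continuum model.

With 0.0 kcal/mol, the move of this pair's gap lies within the allowance of 0.5 kcal/mol; and the order stands: the lower barrier is the 3,5-difluorophenyl member's in the gas phase and in the conductor-like model of toluene.

How often such an estimate holds was counted on some computed cases of the class; for further cases it may hold less often.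

Outside that comparison, on the same geometries, the more reliable ωB97M-V/def2-TZVP gives gas-phase barriers of 28.8 kcal/mol for the dimethoxymethyl member and 25.7 kcal/mol for the 3,5-difluorophenyl member.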